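The bonds to be made and broken stand in the labels of `[H]/N=[C:4](/C)[O:5][CH:8]1O[CH:3]1C>>[H]/N=[C:4](/C)[CH:3](C)O[CH:8]=[O:5]`. C3-C4 forms, C8-C3 and C4-O5 break, and C8-O5 rises to a double bond. In this step a carbon-carbon bond forms, a carbon-carbon bond breaks, a carbon-oxygen bond breaks and a carbon-oxygen single bond becomes a double bond; the steps of its class, steps that start from one molecule, taken from two public data sets and computed anew, all share this pattern of bonds between the same elements. The class takes in which changing bonds share an atom and leaves out all else in a structure; in size the members go up to 10 non-hydrogen atoms.

What is the reactant? It is an imidate ester built on an epoxide: a three-membered ring of C3, C8 and one ring oxygen, with O5 joining C8 to C4.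

What does C4 carry? C4 has a double bond to an imine nitrogen that bears one hydrogen, and it also bears a methyl group and O5.

What stands at the ring carbons? C8 bears one hydrogen and O5. C3 bears one hydrogen and a methyl group.

How far apart are the two carbons that have to join? Along the chain, O5 and C8 stand between C4 and C3.

What is new in the product? The three-membered ring is gone, and the molecule is an open-chain formate ester. C4 now bears C3 in place of O5. C3 now bears C4, a hydrogen, a methyl group and the former ring oxygen. That oxygen links C3 to C8, which is now a formyl carbon with O5 as its double-bonded oxygen.

Gas phase, electronic energies, barriers from the minimum at the reactant end of the path; the geometries come from B3LYP-D3(BJ)/def2-SVP. The barrier of this step: 72.1 kcal/mol at B3LYP-D3(BJ)/def2-SVP; 75.1 kcal/mol at ωB97M-V/def2-TZVP; the move, +3.0 kcal/mol. Eight of ten of the 107 steps of its class computed alike show a move between +0.7 kcal/mol and +5.0 kcal/mol, with a median of +3.0 kcal/mol: this step lies inside that span. For a next step of this class computed alike: add the class's median to the barrier at B3LYP-D3(BJ)/def2-SVP and allow for 2.3 kcal/mol: in eight of ten or more of these steps the sum lay that near the barrier at ωB97M-V/def2-TZVP. For this step the sum of 72.1 kcal/mol and the median is 75.1 kcal/mol; the barrier at ωB97M-V/def2-TZVP is 75.1 kcal/mol, 0.0 kcal/mol away, within the allowance; without the median the distance is 3.0 kcal/mol. The 107 steps counted include this step.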